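I start with the drawings. Partner A is `C[CH:7]=[N+:2]=[N-:1]`, which bears N1, N2 and C7, and partner B is `CC(=O)C1=CC(=O)[CH:9]=[CH:5]C1=O`, which bears C5 and C9. In partner A, C7 bears a methyl group and a hydrogen, and N1 is the terminal nitrogen with the formal negative charge. In partner B, C5 and C9 are two ring carbons that each bear a hydrogen. Each of them sits next to a ring carbonyl group. The acetyl group stands on the other double bond of the six-membered ring.

Which bonds must change? C7-C5 forms. N1-C9 forms. The product is `CC(=O)C1=CC(=O)[C@H]2N=N[C@@H](C)[C@H]2C1=O`, with a new five-membered ring fused to the old ring.

What would one expect from the structures alone? The forecaster reasoned that the filled orbital of the diazo compound would meet the empty orbital of the quinone. It reasoned that this pairing should keep the barrier at the low end for such cycloadditions. The forecaster thought that the carbon end of the diazo compound would attack as the nucleophile. It reasoned that the charge arriving on the quinone could spread over the neighbouring carbonyl groups, so that the nitrogen end could close at a longer distance. The forecaster concluded that C7-C5 would be the more formed bond at the saddle point.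

Now the geometry. The reacting atoms form a ring of five atoms, and the optimised saddle point has C7-C5 at 2.18 Å and N1-C9 at 2.28 Å at the transition state. On the carbon-carbon contact, the forecast of 2.20 Å for C7-C5 is 0.02 Å longer than the calculated value and counts as a hit. The forecast of 2.60 Å for N1-C9 is 0.32 Å longer than the calculated value.

How far has each bond come? A convention is needed here: charges are IAO charges and bond orders are Wiberg bond orders in the IAO basis, at B3LYP-D3(BJ)/def2-SVP. By that count, C7-C5 has made 40% of its change in bond order at the transition state, and N1-C9 has made 29% of its change in bond order. Concerning the sequence, the blind forecast that C7-C5 would be further along than N1-C9 at the transition state has the numbers leaning in its favour: they put C7-C5 ahead, though not by enough on every measure for a firm call. As for the place on the path, the transition state is early.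

Which partner gives electrons? In the calculation, partner A has given up 0.23 e of charge at the transition state. The orbitals point the same way, because the gap from the HOMO of partner A to the LUMO of partner B at B3LYP-D3(BJ)/def2-SVP, 1.7 eV, is smaller than the gap from the HOMO of partner B to the LUMO of partner A at B3LYP-D3(BJ)/def2-SVP, 6.2 eV.

How high is the climb? I fix the convention before any energy: the level is ωB97M-V/def2-TZVP//B3LYP-D3(BJ)/def2-SVP in the gas phase and the energies are given in electronic energy, unless something else is named; a barrier is counted from the complex of the two partners. The step has a 12.8 kcal/mol barrier in electronic energy above the complex of the two partners at ωB97M-V/def2-TZVP//B3LYP-D3(BJ)/def2-SVP in the gas phase. For this height, the blind forecast of 10.0 kcal/mol for the barrier in electronic energy above the complex of the two partners at ωB97M-V/def2-TZVP//B3LYP-D3(BJ)/def2-SVP in the gas phase lies 2.8 kcal/mol under the calculated value.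

Where does the step end? The calculation finds a reaction energy in electronic energy between the minima at the two ends of the path at ωB97M-V/def2-TZVP//B3LYP-D3(BJ)/def2-SVP in the gas phase that comes to -26.4 kcal/mol.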